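A: Take the two reactions as drawn. The ethyl member is `CC[NH:6][O:3][CH2:2]O>>CC[N@H+:6]([O-:3])[CH2:2]O`, the hydroxy member is `O[NH:6][O:3][CH2:2]O>>O[N@@H+:6]([O-:3])[CH2:2]O`. In both, C2 is a methylene carbon that carries a hydroxy group of its own and is bonded to O3, and O3 is bonded to N6. C2-N6 forms and C2-O3 breaks. The three reacting atoms make a ring of three at the saddle point.

B: And the product?

A: One molecule in each case. N6 is drawn with a positive formal charge and O3 with a negative one, and the two remain bonded.

B: Where does the changed group sit?

A: Directly on N6, the atom that receives the new bond. It is an ethyl group in one member and a hydroxy group in the other. Nothing apart from that group differs.

B: What would one expect from that alone?

A: The forecaster pictured nitrogen as the nucleophile toward the migrating carbon. It reasoned that an ethyl group should push electron density onto nitrogen and should steady the positive charge building there. It thought that a hydroxy group would pull density away and would make that charge costly. The forecaster concluded that the ethyl member should have the easier climb, by a clear margin.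

B: Then we need energies. What is the convention?

A: For everything that comes now, the level is B3LYP-D3/TZVP in the gas phase and the energies are given in electronic energy, unless something else is named; a barrier is counted from the reactant as the data set optimised it on its own. The energies are the RGD1 data set's own, at B3LYP-D3/TZVP; the set assigned each saddle point to its reaction with a trained classifier and reports no path followed from any of them at a DFT level; bond orders and charges are ours, at B3LYP-D3(BJ)/def2-SVP on the data set's geometries.

B: What does the swap do to the barrier?

A: The calculation finds that the barrier in electronic energy at B3LYP-D3/TZVP in the gas phase (above the reactant as the data set optimised it on its own) of the ethyl member lies 3.4 kcal/mol above that of the hydroxy member. On the ranking of the two barriers: the blind forecast that the ethyl member would have the lower barrier does not hold: the barrier in electronic energy at B3LYP-D3/TZVP in the gas phase (above the reactant as the data set optimised it on its own) for the ethyl member, 69.7 kcal/mol, is higher than that for the hydroxy member, 66.3 kcal/mol. On the size of the gap: the blind forecast of 5.0 kcal/mol for the gap by which the ethyl member would lie below the other, both barriers taken in electronic energy at B3LYP-D3/TZVP in the gas phase (above the reactant as the data set optimised it on its own), came out 8.4 kcal/mol too large.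

B: Now the two saddle points. How do we count bond change and charge?

A: Here charges are IAO charges and bond orders are Wiberg bond orders in the IAO basis, at B3LYP-D3(BJ)/def2-SVP on the data set's geometries.

B: The group stands on N6. I would ask about C2-N6.

A: The calculation finds that the share of its change in bond order that C2-N6 has made at the transition state of the ethyl member, 47%, is larger than that at the transition state of the hydroxy member, 40%.

B: And the breaking bond, C2-O3?

A: There the share of its change in bond order that C2-O3 has made at the transition state of the hydroxy member, 80%, is larger than that at the transition state of the ethyl member, 67%.

B: Within each member, how do the two bonds compare?

A: For one, at the transition state of the ethyl member, C2-O3 is further along than C2-N6, and the transition state of the ethyl member is central. For the other, at the transition state of the hydroxy member, C2-N6 is less advanced than C2-O3, and the transition state of the hydroxy member is late.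

B: The forecast leaned on charge at nitrogen. What sits there?

A: By the calculation, the charge on N6 at the transition state of the hydroxy member, 0.01 e, is more positive than that at the transition state of the ethyl member, -0.13 e. For the other two ring atoms, the two members are about the same in the charge on C2 and the charge on O3, all at the transition state.

B: What of the energies of the two product sides?

A: The calculation gives that the reaction energy in electronic energy at B3LYP-D3/TZVP in the gas phase (between the molecules of the two sides, each as the data set optimised it on its own) for the hydroxy member, 9.2 kcal/mol, is lower than that for the ethyl member, 11.3 kcal/mol.

B: Which bond's share goes with the lower barrier in this pair?

A: In this pair the lower barrier in electronic energy at B3LYP-D3/TZVP in the gas phase goes with the larger share of its change in bond order that C2-O3 has made at the transition state.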